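The bonds to make and break, by their atom labels, are best read straight off the reaction as drawn: `Cl[C:10]1=[C:2](c2ccccc2)[O:5][C:3](=[O:4])[C:9]1=[O:8]>>[O+:4]#[C-:3].Cl[C:10]([C:2](c1ccccc1)=[O:5])=[C:9]=[O:8]`. O5-C3 breaks and C3-C9 breaks, and those are the two bonds that go outright; no bond forms between atoms that were apart in the starting material.

Take the reactant, `[O:4]=[C:3]1[O:5][C:2](c2ccccc2)=[C:10](Cl)[C:9]1=[O:8]`. It is a five-membered ring of four carbons and one oxygen: C10, C2, O5, C3 and C9, closed back on C10. The chlorine sits on C10 and the phenyl group on C2, and C10-C2 is the ring double bond. C3 carries O4 and is the lactone carbonyl carbon, bonded to the ring oxygen O5. C9 carries O8 as a ketone carbonyl. C3 and C9 are bonded to each other, so the ring holds two carbonyl groups directly joined.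

C3 is held in the ring by two bonds, O5-C3 and C3-C9. Cut both and C3 leaves with O4 as `[C-:3]#[O+:4]`, carbon monoxide, and the ring is gone. C3-O4 is a double bond in the reactant and a triple bond in the product.

What remains is the open chain `[O:8]=[C:9]=[C:10](Cl)[C:2](=[O:5])c1ccccc1`, and the bonds in it have to be counted again. O5 had single bonds to C2 and C3; with C3 gone it is a carbonyl oxygen on C2, so O5-C2 rises to a double bond. C2 still keeps four bonds, so C10-C2 drops to a single bond. C9-C10 rises to a double bond, and C9 ends up as the central carbon of a ketene, with C9-O8 drawn double on both sides of the arrow. The phenyl group on C2 and the chlorine on C10 stay where they are.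

How high is the barrier to this fragmentation?

No structure was relaxed in a solvent: each number there rests on single points at the gas-phase geometries and is set against the gas phase; energies are electronic, at B3LYP-D3(BJ)/def2-SVP, the barrier counted from the minimum at the reactant end of the path; 0.5 kcal/mol or less counts as about the same. For this opening of the ring the calculation finds a barrier of 35.5 kcal/mol in the gas phase. The conductor-like model raises the barrier by 2.8 kcal/mol in acetonitrile and raises it by 1.5 kcal/mol in toluene. SMD raises the barrier by 4.0 kcal/mol in acetonitrile and raises it by 2.6 kcal/mol in toluene. Between the conductor-like model and SMD the barrier differs most for acetonitrile: by 1.2 kcal/mol, SMD's being the higher. Charges are IAO charges. The labelled atoms are, as drawn, the ring carbons C2, C3, C9 and C10, the ring oxygen O5 and the carbonyl oxygens O4 and O8, and the bonds that change at them are O5-C3 and C3-C9, which break, O5-C2 and C9-C10, which rise to double bonds, C10-C2, which drops to a single bond, and C3-O4, which becomes a triple bond. Signs aside, the labelled atoms bear about as much charge at the transition state as at the reactant end of the path. Take 100 steps computed alike whose labelled atoms bear about as much charge, signs aside, at the transition state: acetonitrile in the conductor-like model lowers the barrier in 51 of them, leaves it about the same in 33 and raises it in 16; this step is among the 16 with the higher barrier; in SMD acetonitrile raises this step's barrier.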